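`[F:7][C:3][F:2].CC(=O)C(C)(C)[C:8]#[CH:4]`

I look at the drawing first. C3 carries two fluorines, F7 and F2, and its carbene centre has no other substituent. C4 is the terminal alkyne carbon and carries a hydrogen. C8, the other alkyne carbon, carries a quaternary carbon with two methyl groups and an acetyl group.

I write the step down: `[F:7][C:3][F:2].CC(=O)C(C)(C)[C:8]#[CH:4]>>CC(=O)C(C)(C)[C:8]1=[CH:4][C@@:3]1([F:7])[F:2]`.

C3-C4 and C3-C8 form. The product holds a three-membered ring.

As drawn, from left to right, this step is an addition of a singlet carbene to an alkyne (a cyclopropene forms).

Now the height of the climb. The forecaster reasoned that the lone pairs of the two fluorines would tame the carbene. It expected the alkyne to be a poorer donor than an alkene. The forecaster thought the new ring would add to the cost. The substituent at C8 should add to the barrier as well.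

Then the overall energy. One would expect a clearly downhill step. The forecaster reasoned that losing the fluorine stabilization would blunt the gain, and it argued that the cost of the ring would blunt it too.

I need a common footing for the energies. Energies are given in electronic energy at ωB97M-V/def2-TZVP//B3LYP-D3(BJ)/def2-SVP in the gas phase, unless something else is named, and a barrier is counted from the separated molecules.

The calculation gives an 11.3 kcal/mol barrier in electronic energy above the separated molecules at ωB97M-V/def2-TZVP//B3LYP-D3(BJ)/def2-SVP in the gas phase.

The blind forecast of 21.0 kcal/mol for the barrier in electronic energy above the separated molecules at ωB97M-V/def2-TZVP//B3LYP-D3(BJ)/def2-SVP in the gas phase lies 9.7 kcal/mol over the calculated value.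

I commit to that saddle point and change only the kind of energy. I start with zero-point energy and get a 12.1 kcal/mol barrier in electronic energy with zero-point energy above the separated molecules at ωB97M-V/def2-TZVP//B3LYP-D3(BJ)/def2-SVP in the gas phase. Enthalpy is next, and I write down an 11.6 kcal/mol barrier in enthalpy above the separated molecules at ωB97M-V/def2-TZVP//B3LYP-D3(BJ)/def2-SVP in the gas phase. For free energy, the computed value is a 23.9 kcal/mol barrier in free energy (harmonic, 1 atm) above the separated molecules at ωB97M-V/def2-TZVP//B3LYP-D3(BJ)/def2-SVP in the gas phase. Going from electronic energy to free energy (harmonic, 1 atm) at B3LYP-D3(BJ)/def2-SVP in the gas phase raises the barrier, counted from the separated molecules, by 12.6 kcal/mol.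

Next, the soft vibrations. Grimme's treatment of low modes gives each vibration an entropy between that of a harmonic oscillator and that of a free rotor, closer to the rotor the softer the vibration, while zero-point energy and enthalpy stay harmonic. With it I have a 24.2 kcal/mol barrier in free energy (low modes after Grimme, 1 atm) above the separated molecules at ωB97M-V/def2-TZVP//B3LYP-D3(BJ)/def2-SVP in the gas phase.

Now the standard state. The harmonic treatment gives a 22.0 kcal/mol barrier in free energy (harmonic, 1 M) above the separated molecules at ωB97M-V/def2-TZVP//B3LYP-D3(BJ)/def2-SVP in the gas phase. The treatment after Grimme gives a 22.3 kcal/mol barrier in free energy (low modes after Grimme, 1 M) above the separated molecules at ωB97M-V/def2-TZVP//B3LYP-D3(BJ)/def2-SVP in the gas phase.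

Last, I ask where the step leads.

The computed path has a reaction energy of -47.4 kcal/mol in electronic energy between the minima at the two ends of the path at ωB97M-V/def2-TZVP//B3LYP-D3(BJ)/def2-SVP in the gas phase.

The same path has a reaction energy of -53.5 kcal/mol in electronic energy between the minima at the two ends of the path at B3LYP-D3(BJ)/def2-SVP in the gas phase.

The calculation also holds a reaction energy of -50.9 kcal/mol in electronic energy between the separate, relaxed molecules of the two sides at ωB97M-V/def2-TZVP//B3LYP-D3(BJ)/def2-SVP in the gas phase.

The blind forecast of -32.0 kcal/mol for the reaction energy in electronic energy between the separate, relaxed molecules of the two sides at ωB97M-V/def2-TZVP//B3LYP-D3(BJ)/def2-SVP in the gas phase lies 18.9 kcal/mol over the calculated value.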